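How high is the barrier for the loss of carbon dioxide from this four-membered lactone, and how does the quoted value vary with the level of theory?

The reactant is `C[C@:9]1(c2cccc(C#N)c2)[CH2:2][C:5](=O)[O:1]1`. Its ring carbon C9 carries a methyl group and a meta-cyanophenyl group and is bonded to the ring oxygen O1 and the methylene C2. C2 is bonded to the carbonyl carbon C5, and C5 closes the ring through O1. The bonds C2-C5 and C9-O1 break, C2-C9 rises to a double bond, and O1-C5 gains double-bond character. This gives the alkene `C=C(C)c1cccc(C#N)c1` and carbon dioxide, `O=C=O`.

The forecaster expected the C9-O1 bond to break first, with positive charge building on C9. It reasoned that the methyl group and the aryl ring would stabilise that charge and bring the barrier down. The forecaster thought that the meta cyano group would raise the barrier slightly by inductive withdrawal. It expected the opening of the four-membered ring to help as well. The forecaster expected a clearly downhill reaction because two weak single bonds would give way to two strong double bonds. It also thought that the stable carbon dioxide and the conjugated alkene would add to that gain.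

For the energies, what follows is electronic energy at ωB97M-V/def2-TZVP on geometries from B3LYP-D3(BJ)/def2-SVP in the gas phase wherever nothing else is named, with each barrier counted from the reactant at its lowest located minimum. The step has a barrier in electronic energy above the reactant at its lowest located minimum at ωB97M-V/def2-TZVP//B3LYP-D3(BJ)/def2-SVP in the gas phase that comes to 38.9 kcal/mol. On this climb, the blind forecast of 32.0 kcal/mol for the barrier in electronic energy above the reactant at its lowest located minimum at ωB97M-V/def2-TZVP//B3LYP-D3(BJ)/def2-SVP in the gas phase lies 6.9 kcal/mol under the calculated value. The fragmentation has a reaction energy in electronic energy between the separate, relaxed molecules of the two sides at ωB97M-V/def2-TZVP//B3LYP-D3(BJ)/def2-SVP in the gas phase that comes to -7.6 kcal/mol. The blind forecast of -15.0 kcal/mol for the reaction energy in electronic energy between the separate, relaxed molecules of the two sides at ωB97M-V/def2-TZVP//B3LYP-D3(BJ)/def2-SVP in the gas phase lies 7.4 kcal/mol under the calculated value.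

One saddle point carries four different barriers. With the saddle point and the minima on both sides kept as optimised at B3LYP-D3(BJ)/def2-SVP, the barrier in electronic energy above the reactant at its lowest located minimum in the gas phase comes to 32.4 kcal/mol at B3LYP-D3(BJ)/def2-SVP, 31.8 kcal/mol at B3LYP-D3(BJ)/6-31G(d), 37.1 kcal/mol at ωB97X-D/6-311+G(d,p) and 38.9 kcal/mol at ωB97M-V/def2-TZVP. Taking the levels in turn, set against B3LYP-D3(BJ)/def2-SVP, B3LYP-D3(BJ)/6-31G(d)//B3LYP-D3(BJ)/def2-SVP moves the barrier, counted from the reactant at its lowest located minimum, by 0.6 kcal/mol, which counts as about the same, both in electronic energy in the gas phase. Next in turn, set against B3LYP-D3(BJ)/def2-SVP, ωB97X-D/6-311+G(d,p)//B3LYP-D3(BJ)/def2-SVP raises the barrier, counted from the reactant at its lowest located minimum, by 4.7 kcal/mol, both in electronic energy in the gas phase.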